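Let us begin with what the forecaster could see and what it could not. It had the structures, the bonds that change, the level and the medium in front of it, and it had no number of the calculation at all. We put the same drawing on the board, so that we start where it started: `COC(=O)C[N+:6](=[CH2:3])[O-:7].C[C:1]#[C:9]C>>COC(=O)C[N:6]1[CH2:3][C:1](C)=[C:9](C)[O:7]1`. The step drawn here, read from left to right, is a 1,3-dipolar cycloaddition of a nitrone to an alkyne. Partner A is `[CH2:3]=[N+:6]([O-:7])CC(=O)OC`, which bears C3, N6 and O7, and partner B is `C[C:1]#[C:9]C`, which bears C1 and C9.

Let us read the drawing. On the left, N6 carries a formal positive charge and holds C3 by a double bond and O7 by a single bond, and O7 carries the negative charge. N6 also bears a methylene group with the methyl ester on it. C1 and C9 are joined by a triple bond, and each carries one methyl group. Two bonds form, C3-C1 and O7-C9, and a ring of five atoms closes: N6, C3, C1, C9 and O7. C3-N6 drops to a single bond. C1-C9 is a triple bond on the left and a double bond on the right.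

The forecaster reasoned that any difference between the forming bonds would come from the dipole alone, with an alkyne of two equal ends. It expected C3 to be the softer end, and mistakenly gave it the larger coefficient in the occupied frontier orbital of the dipole; in a nitrone that coefficient is larger on the oxygen. The forecaster concluded that C3-C1 would be somewhat more advanced than O7-C9. The forecaster reasoned that two pi bonds traded for two sigma bonds and a ring would make the step strongly exothermic, and it expected both forming bonds to be still long at the transition state. The forecaster judged the transition state central, because both bonds would be partly formed to comparable degrees. The forecaster argued that unactivated and electronically mismatched partners would face a barrier above that of activated ones.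

Now we turn to the calculation, one item at a time. The saddle point has a single imaginary frequency of 414i cm-1, and the path has a single stage. Take the new carbon-carbon bond: the optimised structure has C3-C1 at 2.18 Å at the transition state. The forecast of 2.20 Å for C3-C1 turned out 0.02 Å too long, which counts as a hit. For the new carbon-oxygen bond, the same structure has O7-C9 at 2.19 Å. The forecast of 2.28 Å for O7-C9 turned out 0.09 Å too long, which counts as a hit. The closed ring has C3-C1 at 1.51 Å at the product end of the path and O7-C9 at 1.38 Å.

Lengths alone leave us short of a measure of progress, so we bring in a second currency. The charges are IAO charges and the bond orders are of Wiberg's kind, in the IAO basis, at B3LYP-D3(BJ)/def2-SVP. At the saddle point the two new bonds carry a C3-C1 bond order of 0.34 at the transition state and an O7-C9 bond order of 0.27. Among the bonds already present we find a C3-N6 bond order of 1.38, a C1-C9 bond order of 2.43 and an N6-O7 bond order of 1.23. The calculation also assigns a synchronicity of 0.88 at the transition state. The two forming bonds have made 30% of their change in bond order on average at the transition state. The blind forecast that the transition state would be central does not hold: the transition state is early.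

That leaves the energies, and we fix the convention on the board. The setting, unless another is named: electronic energy with zero-point energy, ωB97M-V/def2-TZVP//B3LYP-D3(BJ)/def2-SVP, the gas phase, with a barrier measured from the complex of the two partners. Across the whole step we find a -44.3 kcal/mol reaction energy in electronic energy with zero-point energy between the minima at the two ends of the path at ωB97M-V/def2-TZVP//B3LYP-D3(BJ)/def2-SVP in the gas phase. And how high is the pass? The calculation has a barrier that comes to 18.8 kcal/mol in electronic energy with zero-point energy above the complex of the two partners at ωB97M-V/def2-TZVP//B3LYP-D3(BJ)/def2-SVP in the gas phase. The blind forecast of 17.0 kcal/mol for the barrier in electronic energy with zero-point energy above the complex of the two partners at ωB97M-V/def2-TZVP//B3LYP-D3(BJ)/def2-SVP in the gas phase turned out 1.8 kcal/mol too low, which counts as a hit.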